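Bonds to make in `C[C:3](C)=[S+:4][O-:2].COC(=O)OC[C:1]#[CH:8]>>COC(=O)OC[C:1]1=[CH:8][C:3](C)(C)[S:4][O:2]1`: C3-C8 and O2-C1. Neither exists in the reactants, and nothing is drawn as breaking outright. Two drawn bonds change as well: C3-S4 drops to a single bond, and C8-C1 drops to a double bond.

The step drawn here, read from left to right, is a 1,3-dipolar cycloaddition of a sulfine (a thiocarbonyl oxide) to an alkyne.

Reading the partners: C3 carries two methyl groups and a double bond to S4, S4 has a formal positive charge, and O2 has a formal negative one. In the alkyne, C8 is the end carbon with its hydrogen, and C1 carries the methylene that leads through oxygen to the carbonate group. In the product both formal charges are gone. The ring there runs C1, C8, C3, S4, O2 and back to C1, so it has five members as drawn, with the two methyl groups on C3 and the methylene chain on C1. The reacting atoms at the saddle point form a ring of five atoms.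

The saddle point and the minima on both sides were optimised at B3LYP-D3(BJ)/def2-SVP, and every other level in these notes is a single point on those geometries. How high is the saddle point at each level? What does each level make of the reaction energy? And how far does each single point sit from the geometry's own level?

The setting, unless another is named: electronic energy, B3LYP-D3(BJ)/def2-SVP, the gas phase, with a barrier measured from the separated molecules. For the climb to the saddle point, the calculation arrives at an 11.1 kcal/mol barrier at B3LYP-D3(BJ)/def2-SVP in the gas phase, in electronic energy, above the separated molecules. The next single point brings an 18.1 kcal/mol barrier at B3LYP/6-31G(d)//B3LYP-D3(BJ)/def2-SVP in the gas phase, in electronic energy, above the separated molecules. The remaining one comes out with a 16.2 kcal/mol barrier at ωB97X-D/def2-SVP//B3LYP-D3(BJ)/def2-SVP in the gas phase, in electronic energy, above the separated molecules.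

Now the ring product against the two reactants, in the same order of levels. The geometry's own level gives a -62.4 kcal/mol reaction energy at B3LYP-D3(BJ)/def2-SVP in the gas phase, in electronic energy, between the separate, relaxed molecules of the two sides. The next single point brings a -54.3 kcal/mol reaction energy at B3LYP/6-31G(d)//B3LYP-D3(BJ)/def2-SVP in the gas phase, in electronic energy, between the separate, relaxed molecules of the two sides. The remaining one comes out with a -66.6 kcal/mol reaction energy at ωB97X-D/def2-SVP//B3LYP-D3(BJ)/def2-SVP in the gas phase, in electronic energy, between the separate, relaxed molecules of the two sides.

Back to the barrier, with each single point set beside the geometry's own level. Set against B3LYP-D3(BJ)/def2-SVP, B3LYP/6-31G(d)//B3LYP-D3(BJ)/def2-SVP raises the barrier, counted from the separated molecules, by 7.0 kcal/mol; both barriers are in electronic energy in the gas phase. For the remaining single point, set against B3LYP-D3(BJ)/def2-SVP, ωB97X-D/def2-SVP//B3LYP-D3(BJ)/def2-SVP raises the barrier, counted from the separated molecules, by 5.1 kcal/mol; both barriers are in electronic energy in the gas phase. Outside that comparison, ωB97M-V/def2-TZVP, which benchmarks usually find more accurate, gives this step a barrier of 20.8 kcal/mol and a reaction energy of -50.8 kcal/mol on the same geometries.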